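`[CH2:5]=[CH:2][CH:6]=[CH2:3].Fc1ccc(C[CH:9]=[O:4])cc1`

Start with the ring of six atoms in which the bonds change: C5, C2, C6 and C3 of the diene, then C9 and O4 of the aldehyde. You can see them all in the labelled reaction of the hydrogen member: `[CH2:5]=[CH:2][CH:6]=[CH2:3].Fc1ccc(C[CH:9]=[O:4])cc1>>Fc1ccc(C[C@H:9]2[CH2:5][CH:2]=[CH:6][CH2:3][O:4]2)cc1`. Read it atom by atom. Two bonds form, C5-C9 and C3-O4. Inside the diene, C5-C2 and C6-C3 each drop to a single bond, and C2-C6 rises to a double bond. C9-O4 drops to a single bond as well.

Now the second member: `FC(F)(F)/[CH:5]=[CH:2]/[CH:6]=[CH2:3]` meets the same aldehyde, `O=CCc1ccc(F)cc1`. What has changed? One group: the hydrogen on C5 has become a trifluoromethyl group. Where does it sit? Directly on C5, an atom that gains a bond in this step. The other end of the diene, C3, stays a methylene end in both members.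

That leaves you three questions. What happens to the barrier? What happens to the new bond at C5? And what happens at C3-O4, on the opposite side of the ring from the group?

Take the barrier. One convention comes in here: unless the sentence names something else, read every energy as electronic energy at ωB97M-V/def2-TZVP on geometries from B3LYP-D3(BJ)/def2-SVP in the gas phase and every barrier as measured from the separated molecules. What does the change do? In the calculation, from the hydrogen member to the trifluoromethyl member the barrier in electronic energy above the separated molecules at ωB97M-V/def2-TZVP//B3LYP-D3(BJ)/def2-SVP in the gas phase goes down by 1.6 kcal/mol, from 24.4 kcal/mol to 22.8 kcal/mol.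

Now go to the saddle point of each member and look at the bonds one at a time. Begin at C5, where the group stands. How long is C5-C9 there? C5-C9 at the transition state of the trifluoromethyl member, 2.08 Å, is longer than that bond at the transition state of the hydrogen member, 2.02 Å. Now cross the ring to C3-O4 and ask the same thing. C3-O4 at the transition state of the trifluoromethyl member, 1.98 Å, is shorter than that bond at the transition state of the hydrogen member, 2.06 Å.

How far has the bonding come? A word on terms: by bond order is meant the Wiberg bond order in the IAO basis, at B3LYP-D3(BJ)/def2-SVP. With that settled, look at the two forming bonds: the mean share of their change in bond order that the two forming bonds have made at the transition state of the hydrogen member, 42%, and that at the transition state of the trifluoromethyl member, 43%, are about the same. How evenly do they change? The synchronicity at the transition state of the trifluoromethyl member, 0.91, is larger than that at the transition state of the hydrogen member, 0.83. Where on the path do the saddle points stand? The transition state is central in both members.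

And where does the step end, once the new ring is closed? The reaction energy in electronic energy between the separate, relaxed molecules of the two sides at ωB97M-V/def2-TZVP//B3LYP-D3(BJ)/def2-SVP in the gas phase for the trifluoromethyl member, -26.4 kcal/mol, is higher than that for the hydrogen member, -28.5 kcal/mol. What does the barrier look like at the level of the geometries? The barrier in electronic energy above the separated molecules at B3LYP-D3(BJ)/def2-SVP in the gas phase for the trifluoromethyl member, 15.1 kcal/mol, is lower than that for the hydrogen member, 17.7 kcal/mol.

And the C3-O4 distance at the transition state: does it go along with the barrier?

In this pair the lower barrier in electronic energy above the separated molecules at ωB97M-V/def2-TZVP//B3LYP-D3(BJ)/def2-SVP in the gas phase goes with the shorter C3-O4 distance at the transition state.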